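`O=[C:8]([CH3:7])[N-:5][O:1][C:2](=O)C(F)F`

A: Start with the bonds. C7-N5 has to form, and C7-C8 and N5-O1 have to break: one bond made, two lost. The step as drawn is `O=[C:8]([CH3:7])[N-:5][O:1][C:2](=O)C(F)F>>O=[C:8]=[N:5][CH3:7].O=[C:2](C(F)F)[O-:1]`.

B: Walk me through the left side. Which atoms carry what?

A: The reactant is `[CH3:7][C:8](=O)[N-:5][O:1][C:2](=O)C(F)F`. N5 carries the negative charge and is bonded to two atoms, C8 and O1. C8 is a carbonyl carbon and holds the methyl carbon C7. O1 links N5 to C2, a second carbonyl carbon, and C2 bears the difluoromethyl group.

B: And the right side?

A: There stand `[CH3:7][N:5]=[C:8]=O` and `O=[C:2]([O-:1])C(F)F`. In the neutral species N5 is bonded to C7 and C8. C8-N5 rises to a double bond. The anion has its negative charge on O1, still bonded to C2.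

A: As drawn, from left to right, this step is a Lossen rearrangement of an O-acyl hydroxamate anion to an isocyanate and a carboxylate ion.

B: So the methyl carbon C7 changes partner, from C8 to N5, and N5 parts from O1. That leaves open how the three changes are timed and where the top of the climb sits. What conventions go with the numbers?

A: What follows is electronic energy at B3LYP-D3(BJ)/ma-def2-SVP (with p functions on hydrogen) in a conductor-like polarizable continuum model of water wherever nothing else is named, with each barrier counted from the minimum at the reactant end of the path; the geometries were optimised in that medium too. The charges are IAO charges and the bond orders are of Wiberg's kind, in the IAO basis. The path runs in one stage.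

B: Look at N5-O1, C7-C8 and C7-N5 partway up the climb. Where do the three stand?

A: At 26% of the stretch of the path in which the bonds change the electronic energy at B3LYP-D3(BJ)/ma-def2-SVP (with p functions on hydrogen) in a conductor-like polarizable continuum model of water is 17.9 kcal/mol above the minimum at the reactant end of the path, with C7-N5 at 2.19 Å (bond order 0.12), C7-C8 at 1.58 Å (0.84), N5-O1 at 1.95 Å (0.51).

B: Where does the transition state lie on that stretch?

A: The transition state lies at 43% of the stretch of the path in which the bonds change.

B: How high is it?

A: The climb comes out as a barrier in electronic energy above the minimum at the reactant end of the path at B3LYP-D3(BJ)/ma-def2-SVP (with p functions on hydrogen) in a conductor-like polarizable continuum model of water that comes to 22.5 kcal/mol. Beside it stands a barrier in electronic energy above the minimum at the reactant end of the path at ωB97M-V/def2-TZVP//B3LYP-D3(BJ)/ma-def2-SVP (with p functions on hydrogen) in a conductor-like polarizable continuum model of water that comes to 25.0 kcal/mol.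

B: How far have the three bonds come at that saddle point?

A: The three forming and breaking bonds have made 48% of their change in bond order at the transition state, on average: by that measure (under 40% early, over 60% late) it is central; where it lies on the way, in per cent of the stretch, is another measure.

B: Do the bonds change together or one after the other?

A: Along the path C7-N5 lags behind N5-O1, and along the path C7-C8 lags behind N5-O1. Bond by bond, N5-O1 reaches half of its change at 30% of the stretch of the path in which the bonds change, C7-C8 reaches half of its change at 50% of that stretch, and C7-N5 reaches half of its change at 55% of that stretch.

B: Now the far side of the transition state. Look at C7-N5 and N5-O1 once more: where do they stand on the way down?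

A: At 73% of the stretch of the path in which the bonds change the electronic energy at B3LYP-D3(BJ)/ma-def2-SVP (with p functions on hydrogen) in a conductor-like polarizable continuum model of water is 1.3 kcal/mol above the minimum at the reactant end of the path, with C7-N5 at 1.72 Å (bond order 0.73), C7-C8 at 1.94 Å (0.19), N5-O1 at 2.49 Å (0.01). At 73% of that stretch the path is not yet at its end: the energy there lies 41.2 kcal/mol above the minimum at the product end of the path. For the whole step the calculation finds a -39.9 kcal/mol reaction energy in electronic energy between the minima at the two ends of the path at B3LYP-D3(BJ)/ma-def2-SVP (with p functions on hydrogen) in a conductor-like polarizable continuum model of water.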